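What has to change, bond by bond, in this step: `CC(C)(C)[C:10]1=[CH:9][C@H:4]2[C:2](=O)[O:3][C@@H:6]1[C:7](C(F)(F)F)=[CH:8]2>>O=[C:2]=[O:3].CC(C)(C)[c:10]1[cH:6][c:7](C(F)(F)F)[cH:8][cH:4][cH:9]1`?

Two bonds have to break, C4-C2 and C6-O3. As drawn, from left to right, this step is a retro-Diels-Alder loss of carbon dioxide from the bicyclic adduct of a 2-pyrone and an alkyne. Between atoms that stand apart in the reactant, the step makes no new bond.

Start with the reactant. It has a six-membered carbon ring running through C4, C9, C10, C6, C7 and C8, with double bonds at C9-C10 and C8-C7. C4 and C6 stand opposite each other in that ring, and each carries one hydrogen. A two-atom bridge links them: the carbonyl carbon C2 is bonded to C4, the ester oxygen O3 is bonded to C6, and O3-C2 joins the two. C10 carries a tert-butyl group and C7 a trifluoromethyl group, which places both substituted alkene carbons next to C6.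

Now the two products. The bridge leaves as carbon dioxide, with C2 at its centre, and O3-C2 rises to a double bond. The six ring carbons end as a benzene ring. C4-C8, C4-C9, C7-C6 and C6-C10 gain double-bond character, and C8-C7 and C9-C10, drawn double in the reactant, end as bonds of that benzene ring. In the product, C6 stands between the carbons that bear the tert-butyl and trifluoromethyl groups, which places the two groups meta to each other.

The zero of every barrier is the reactant at its lowest located minimum; every structure stays as optimised in the gas phase; a solvent model changes the energy alone; barriers are told in electronic energy, at B3LYP-D3(BJ)/def2-SVP. For this step a barrier of 16.7 kcal/mol in the gas phase stands beside one of 15.8 kcal/mol in a conductor-like polarizable continuum model of acetonitrile, a shift of -0.9 kcal/mol with the change of medium. Across the 367 steps counted in this class, the same change of medium shifts the barrier by -1.0 kcal/mol in the median, and by -1.8 kcal/mol to -0.2 kcal/mol in eight of ten; this step belongs to those counted and lies within that span. Where a further step of this class comes in, the barrier in the conductor-like model of acetonitrile is estimated as the one in the gas phase less 1.0 kcal/mol; the margin that goes with the estimate is 0.8 kcal/mol (so far does the span reach from its median); such a margin leaves the continuum model's own error aside; with 0.8 kcal/mol of margin on 1.0 kcal/mol, eight cases of ten share the sign of the shift, while its size runs from -1.8 kcal/mol to -0.2 kcal/mol. On the present step 16.7 kcal/mol less 1.0 kcal/mol comes out at 15.7 kcal/mol, and the calculation in the conductor-like model of acetonitrile has 15.8 kcal/mol, so that 0.1 kcal/mol lies between the two, inside the margin; had nothing been taken off, 0.9 kcal/mol would lie between the two.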